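Start with the drawing, as anyone planning this reaction would. `CS[c:8]1o[cH:6][cH:4][cH:5]1.CC(=O)OC[CH:7]=[O:2]>>CS[C@:8]12O[C@H:6]([CH:4]=[CH:5]1)[O:2][C@@H:7]2COC(C)=O` puts a methylthio group on C8 of a furan, the ring carbon next to the ring oxygen, while the other carbon next to that oxygen, C6, carries only a hydrogen. The partner is the aldehyde `CC(=O)OC[CH:7]=[O:2]`, whose carbon C7 bears the acetoxymethyl group and whose oxygen is O2.

In all four members, two bonds form: C8-C7 and C6-O2. The reacting atoms form a ring of six atoms at the transition state. On the way to the product, C8-C5 drops to a single bond, C4-C6 drops to a single bond, C7-O2 drops to a single bond, and C5-C4 rises to a double bond. C8 ends up with four bonds to atoms other than hydrogen, and C6 ends up bonded to two oxygens.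

The aldehyde stays the same throughout. Only the group on C8 differs, and it sits directly on a reacting carbon: `CS[c:8]1[cH:5][cH:4][cH:6]o1` for the methylthio member, `Br[c:8]1[cH:5][cH:4][cH:6]o1` for the bromo member, `CO[c:8]1[cH:5][cH:4][cH:6]o1` for the methoxy member and `Cl[c:8]1[cH:5][cH:4][cH:6]o1` for the chloro member. The methylthio and methoxy groups attach through a sulfur and an oxygen, each carrying a methyl group. The bromo and chloro members have a single halogen atom on C8.

The forecaster reasoned that the barrier would fall as the furan became more able to support the positive charge building in the ring when C8 started to bond to C7. The forecaster judged that the methoxy member would have the lowest barrier because its oxygen lone pair would feed the ring and its size would cost little. The forecaster thought that the methylthio member would come second because sulfur would donate less well and its size would cost a little. The forecaster expected that both halogens would come behind these two because their inductive pull would outweigh their lone-pair donation. The forecaster reasoned that bromine would withdraw less than chlorine and that the chloro member would have the highest barrier.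

Now for the numbers. Unless something else is named, an energy here is an electronic energy at ωB97M-V/def2-TZVP on geometries from B3LYP-D3(BJ)/def2-SVP in the gas phase and a barrier is counted from the separated molecules.

On the barriers themselves, the blind forecast that the barriers would rise in the order the methoxy member, the methylthio member, the bromo member and the chloro member stays open: the calculation does not settle it: in rising order of the barrier in electronic energy above the separated molecules at ωB97M-V/def2-TZVP//B3LYP-D3(BJ)/def2-SVP in the gas phase: the bromo member, 20.8 kcal/mol, and the methylthio member, 20.9 kcal/mol, and the chloro member, 21.0 kcal/mol, and the methoxy member, 21.3 kcal/mol, about the same. The calculation spreads the four members over a range of 0.5 kcal/mol between the lowest and the highest value of the barrier in electronic energy above the separated molecules at ωB97M-V/def2-TZVP//B3LYP-D3(BJ)/def2-SVP in the gas phase in the series.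

Where does each member end up relative to its starting molecules? In the calculation, in rising order of the reaction energy in electronic energy between the separate, relaxed molecules of the two sides at ωB97M-V/def2-TZVP//B3LYP-D3(BJ)/def2-SVP in the gas phase: the chloro member, -3.3 kcal/mol, and the bromo member, -3.2 kcal/mol, and the methoxy member, -2.9 kcal/mol, about the same; the methylthio member, -1.4 kcal/mol.

Next, the transition states. Bond orders are Wiberg bond orders in the IAO basis, at B3LYP-D3(BJ)/def2-SVP. The transition state is central in all four members. How far have the new bonds come there? On average the two forming bonds stand at 53% of their change in bond order at the transition state of the methylthio member, and on average the two forming bonds stand at 50% of their change in bond order at the transition state of the bromo member. On average the two forming bonds stand at 51% of their change in bond order at the transition state of the methoxy member, and on average the two forming bonds stand at 50% of their change in bond order at the transition state of the chloro member.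

Bond by bond, C8-C7 has covered 61% of the way to its product bond order at the transition state of the methylthio member, and C6-O2 has covered 45% of the way to its product bond order. Turning to the methoxy member, C8-C7 has covered 59% of the way to its product bond order at the transition state of the methoxy member, and C6-O2 has covered 42% of the way to its product bond order.

The evenness of the bond change comes out as a synchronicity of 0.85 at the transition state of the methylthio member and a synchronicity of 0.81 at the transition state of the bromo member. The remaining two members come in with a synchronicity of 0.84 at the transition state of the methoxy member and a synchronicity of 0.81 at the transition state of the chloro member.

One distance remains to look at. In rising order of the length of C6-O2 at the transition state: the methylthio member, 1.94 Å; the methoxy member, 1.98 Å, and the bromo member, 1.99 Å, and the chloro member, 2.00 Å, about the same.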